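Notes on a pair of ring closures, for later. Same in both: the molecule `C=C[C:7]#[N+:4][O-:5]`, with its vinyl group on C7 and the chain C7, N4, O5 as the reacting end, and a carbon-sulfur double bond as the thing it adds across. The simpler case, drawn out: `C=C[C:7]#[N+:4][O-:5].[CH2:9]=[S:6]>>C=C[C:7]1=[N:4][O:5][CH2:9][S:6]1`. Two bonds form, C7-S6 and O5-C9. S6-C9 drops to a single bond, and C7-N4 is drawn triple on the left and double on the right. The ring of the product `C=C[C:7]1=[N:4][O:5][CH2:9][S:6]1` has five atoms, running C7, N4, O5, C9, S6.

The one change sits on C9. Call the case above the hydrogen member. In the ethyl member the sulfur compound is `CC[CH:9]=[S:6]`, and the product is `C=C[C:7]1=[N:4][O:5][C@@H:9](CC)[S:6]1`, with the ethyl group on the ring carbon between O5 and S6. Nothing else differs. So the group stands directly on a reacting atom, one that takes a new bond to O5, and S6 is its direct neighbour.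

Open questions, then. What does an ethyl group on C9 do to the barrier? What happens at O5-C9, the bond on the substituted carbon? What happens at C7-S6, one atom further off? And where does the step end?

Energies next: what follows is electronic energy at ωB97M-V/def2-TZVP on geometries from B3LYP-D3(BJ)/def2-SVP in the gas phase wherever nothing else is named, with each barrier counted from the separated molecules. Now the effect itself: from the hydrogen member to the ethyl member the barrier in electronic energy above the separated molecules at ωB97M-V/def2-TZVP//B3LYP-D3(BJ)/def2-SVP in the gas phase goes up by 1.4 kcal/mol, from 1.0 kcal/mol to 2.4 kcal/mol.

On to the saddle points, where the reacting atoms form a ring of five atoms in each member. For the numbers there, the charges are IAO charges and the bond orders are of Wiberg's kind, in the IAO basis, at B3LYP-D3(BJ)/def2-SVP. Placing them on the path comes easily: the transition state is early in both members.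

Start with the bond that touches the substituted carbon. Here O5-C9 at the transition state of the ethyl member, 2.33 Å, is longer than that bond at the transition state of the hydrogen member, 2.27 Å. What about the charge on that carbon? In the calculation, the charge on C9 at the transition state of the ethyl member, -0.16 e, is more positive than that at the transition state of the hydrogen member, -0.32 e. At the other end of this bond, the charge on O5 at the transition state of the hydrogen member, -0.28 e, is more positive than that at the transition state of the ethyl member, -0.31 e.

Then the second new bond, the one to C7. Side by side, the two members are about the same in the C7-S6 distance and the charge on C7, all at the transition state. The hydrogen member shows C7-S6 at 2.51 Å and O5-C9 at 2.27 Å at the transition state of the hydrogen member, and the ethyl member shows C7-S6 at 2.48 Å and O5-C9 at 2.33 Å at the transition state of the ethyl member. How evenly do the two bonds move in the parent case? The answer: at the transition state of the hydrogen member, C7-S6 and O5-C9 are about equally far along.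

S6, the neighbour of C9, is still to check. The hydrogen member has a charge of -0.06 e on S6 at the transition state of the hydrogen member, and the ethyl member has a charge of -0.08 e on S6 at the transition state of the ethyl member.

Now the end of the step, with the ring closed in each member. Here the reaction energy in electronic energy between the separate, relaxed molecules of the two sides at ωB97M-V/def2-TZVP//B3LYP-D3(BJ)/def2-SVP in the gas phase for the hydrogen member, -51.1 kcal/mol, and that for the ethyl member, -50.5 kcal/mol, are about the same.

Last, the two barriers once again, for comparison with the effect above: the barrier in electronic energy above the separated molecules at B3LYP-D3(BJ)/def2-SVP in the gas phase for the hydrogen member, -2.3 kcal/mol, and that for the ethyl member, -1.6 kcal/mol, are about the same.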